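The forecaster saw only the two drawn structures, the bonds that change, the level of theory and the medium; it saw no energy, no distance and no bond order from the calculation. The reactant `C[C:2](=O)[N:6](O)[N:3]=[O:5]` carries on N6 three substituents: the acetyl carbon C2, a hydroxyl group and the nitroso nitrogen N3, which is double-bonded to O5. In the product `C[C:2](=O)[O:5]/[N:3]=[N:6]/O` the acetyl group sits on O5. Written with labels, the step is `C[C:2](=O)[N:6](O)[N:3]=[O:5]>>C[C:2](=O)[O:5]/[N:3]=[N:6]/O`. C2-O5 forms and N6-C2 breaks in the same step. In the drawn structures N6-N3 rises to a double bond and N3-O5 drops to a single bond. The reacting atoms C2, N6, N3 and O5 form a ring of four atoms at the transition state.

From these structures the forecaster reasoned that the hydroxyl group and the nitroso group pull electron density away from N6. It reasoned that the bond from N6 to the carbonyl carbon should therefore be weakened and polarized toward heterolysis. The nitroso oxygen was thought to act as an internal nucleophile that would have to approach C2 at an awkward angle inside the small ring. The forecaster argued that this constrained approach and the rehybridization of the carbonyl carbon should set the barrier. The methyl group was expected to change hardly anything. For the geometry the forecaster expected both partial bonds to be stretched to like extents, and it thought that the forming bond would be the longer one since the attack of the oxygen should trail the polarization of the leaving bond. The forecaster judged that the exchange of bonds should release energy, and it concluded that the saddle point of such a one-step migration would lie midway along the path.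

The geometry comes before the energies. In the optimised reactant the bond to be given up shows an N6-C2 distance of 1.42 Å at the reactant end of the path. At the saddle point the calculation finds an N6-C2 distance of 1.84 Å at the transition state. On this breaking bond, the forecast of 1.78 Å for N6-C2 came out 0.06 Å too short, which counts as a hit. The new bond, which ends as a C2-O5 distance of 1.39 Å at the product end of the path, appears at the saddle point as a C2-O5 distance of 1.95 Å at the transition state. The forecast of 1.85 Å for C2-O5 came out 0.10 Å too short, which counts as a hit. The saddle point carries a single imaginary frequency of 312i cm-1, and in that motion C2-O5 makes up 62% of the stretching of the two forming and breaking bonds in the imaginary mode.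

How high does this ring of four atoms lie? A convention is needed for the energies: unless something else is named, an energy here is an electronic energy at ωB97M-V/def2-TZVP on geometries from B3LYP-D3(BJ)/def2-SVP in the gas phase, and a barrier is counted from the minimum at the reactant end of the path. Two other functionals on the same geometries serve as a check of the spread: one yields a 23.8 kcal/mol barrier in electronic energy above the minimum at the reactant end of the path at B3LYP-D3(BJ)/def2-SVP in the gas phase, the other a 25.8 kcal/mol barrier in electronic energy above the minimum at the reactant end of the path at M06-2X/def2-TZVP//B3LYP-D3(BJ)/def2-SVP in the gas phase. The reference functional returns a 23.1 kcal/mol barrier in electronic energy above the minimum at the reactant end of the path at ωB97M-V/def2-TZVP//B3LYP-D3(BJ)/def2-SVP in the gas phase. As to the height of the climb, the blind forecast of 24.0 kcal/mol for the barrier in electronic energy above the minimum at the reactant end of the path at ωB97M-V/def2-TZVP//B3LYP-D3(BJ)/def2-SVP in the gas phase came out 0.9 kcal/mol too high, which counts as a hit. The whole step closes with a -13.9 kcal/mol reaction energy in electronic energy between the minima at the two ends of the path at ωB97M-V/def2-TZVP//B3LYP-D3(BJ)/def2-SVP in the gas phase.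

What remains is where along the path the saddle point stands, and that is read from bond orders; by bond order is meant the Wiberg bond order in the IAO basis, by charge the IAO charge, at B3LYP-D3(BJ)/def2-SVP. The computed structure has N6-C2 with a bond order of 0.46 at the transition state and C2-O5 with a bond order of 0.35. The two bonds of the ring that only change their order stand as N6-N3 with a bond order of 1.55 and N3-O5 with a bond order of 1.37. In terms of progress, N6-C2 has covered 56% of the way to its product bond order, while C2-O5 has covered 34% of the way to its product bond order. Over both bonds, on average the two forming and breaking bonds stand at 45% of their change in bond order. Regarding the position, the blind forecast that the transition state would be central holds: the transition state is central.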